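The forecaster could see the structures and the bonds that change, and it could see no energy, length or charge from the calculation. The step as drawn is `C/[CH:6]=[CH:5]/Cl.O=[N+]([O-])c1ccc([C:2](=[O:3])[O:8][OH:9])cc1>>C[C@H:6]1[C@H:5](Cl)[O:9]1.O=[N+]([O-])c1ccc([C:2]([OH:3])=[O:8])cc1`. The step drawn here, read from left to right, is an epoxidation of an alkene by a peracid (the Prilezhaev reaction). Partner A is `C/[CH:6]=[CH:5]/Cl`, which bears C5 and C6, and partner B is `[O:3]=[C:2]([O:8][OH:9])c1ccc([N+](=O)[O-])cc1`, which bears C2, O3, O8, O9 and H9. Read off the drawing, C5 bears the chlorine, C6 bears the methyl group, and a double bond joins them. Partner B runs from its ring through C2 to O8, O9 and H9, with O3 doubly bonded to C2 and a nitro group opposite C2 on the ring. Three bonds must form: C6-O9, C5-O9 and H9-O3. Two must break: O9-H9 and O9-O8. C6-C5 drops to a single bond, O8-C2 rises to a double bond and C2-O3 drops to a single bond. That much is certain from the drawing; what has to be known is how high the step climbs and how the atoms stand at its top.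

What would one expect from the structures alone? The forecaster reasoned that the chlorine would make the double bond a poorer nucleophile and push the barrier up. It reasoned that the methyl group would offset part of this. The nitro group was expected to lower the barrier somewhat. The forecaster reasoned that the methyl group would also make C6 the carbon to take up O9 earlier, though that reason is probably mistaken, since a methyl group by itself tends to make the far carbon, here C5, the more nucleophilic one. The transfer of H9 was expected to trail slightly, with the hydrogen still mostly on O9. The forecaster concluded that the transition state would be central, with O9-O8 only partly broken and the carbon-oxygen bonds still long.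

How high is the climb? Here the level is ωB97M-V/def2-TZVP//B3LYP-D3(BJ)/def2-SVP in the gas phase, energies are told in electronic energy with zero-point energy and a barrier is measured from the separated molecules, save where something else is named. The calculation gives a barrier of 23.0 kcal/mol in electronic energy with zero-point energy above the separated molecules at ωB97M-V/def2-TZVP//B3LYP-D3(BJ)/def2-SVP in the gas phase. The blind forecast of 17.0 kcal/mol for the barrier in electronic energy with zero-point energy above the separated molecules at ωB97M-V/def2-TZVP//B3LYP-D3(BJ)/def2-SVP in the gas phase was 6.0 kcal/mol too low. And what lies at the far end of the step? The two sides are separated by a -51.5 kcal/mol reaction energy in electronic energy with zero-point energy between the separate, relaxed molecules of the two sides at ωB97M-V/def2-TZVP//B3LYP-D3(BJ)/def2-SVP in the gas phase.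

Does anything stand between the two ends? The structure at the top has a single imaginary frequency of 433i cm-1, and the path has a single stage.

Where, then, are the atoms at that top? The optimised structure has C6-O9 at 1.98 Å at the transition state. The forecast of 2.02 Å for C6-O9 was 0.04 Å too long, which counts as a hit. The second carbon needs the same question, and C6-O9 at the transition state, 1.98 Å, is shorter than C5-O9, 2.22 Å. For comparison, the path ends with C6-O9 at 1.45 Å at the product end of the path and C5-O9 at 1.40 Å.

What about the migrating hydrogen? Its new partner appears as H9-O3 at 1.64 Å at the transition state. The forecast of 1.30 Å for H9-O3 was 0.34 Å too short. The old bond to that hydrogen starts from O9-H9 at 0.99 Å at the reactant end of the path and stands at O9-H9 at 1.01 Å at the transition state. The peroxide link starts from O9-O8 at 1.42 Å at the reactant end of the path and stands at O9-O8 at 1.83 Å at the transition state.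

Lengths need a second witness, and the bonding gives one: charges are IAO charges and bond orders are Wiberg bond orders in the IAO basis, at B3LYP-D3(BJ)/def2-SVP. Which partner supplies the electrons? The orbitals speak to that: the gap from the HOMO of partner A to the LUMO of partner B at B3LYP-D3(BJ)/def2-SVP, 3.5 eV, is smaller than the gap from the HOMO of partner B to the LUMO of partner A at B3LYP-D3(BJ)/def2-SVP, 8.1 eV. The charges at the top say that partner A has given up 0.34 e of charge at the transition state, and partner B has taken up 0.34 e of charge at the transition state. One atom to inspect is O8, with a charge of -0.15 e on O8 at the reactant end of the path and a charge of -0.34 e on O8 at the transition state.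

How far has each bond come? O9-O8 stands at 47% of its change in bond order, C6-O9 stands at 38% of its change in bond order, and C5-O9 stands at 24% of its change in bond order. For the hydrogen, H9-O3 stands at 13% of its change in bond order, and O9-H9 stands at 9% of its change in bond order. As for the sequence, along the path C6-O9 changes before C5-O9, and along the path H9-O3 and O9-H9 change together. On average the several forming and breaking bonds stand at 26% of their change in bond order at the transition state. The blind forecast that the transition state would be central does not hold: this is an early transition state.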